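What do the drawn structures alone tell? In `C[CH:2]=[N+:4]=[N-:5]` the carbon C2 carries one methyl group and one hydrogen, and it is joined through N4 to the terminal nitrogen N5. In `CC(=O)O[CH:3]=[C:1](C)C` the carbon C3 bears the oxygen of the acetate group, while C1 carries two methyl groups. The product `CC(=O)O[C@H:3]1[C@@H:2](C)[N:4]=[N:5][C:1]1(C)C` contains both partners in one ring. C2-C3 forms and N5-C1 forms, and the reacting atoms make a ring of five atoms at the transition state.

How high would one place the saddle point with nothing else to go on? The forecaster reasoned that C2 was the nucleophilic end of the dipole and that C3 was the comparatively electrophilic end of the alkene. It reasoned that the ester oxygen should ease the addition somewhat. Against this the forecaster argued that N5 would have to attach to a carbon already carrying two methyl groups, and that neither partner would be strongly polarised. For the reaction energy the forecaster expected a strong release from two new sigma bonds and from the change of the diazo unit into an azo linkage. It thought that the packed neighbouring carbons and the lost conjugation of the enol ester should temper that release.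

Before any energy is quoted, its convention has to be known: what follows is electronic energy at ωB97M-V/def2-TZVP on geometries from B3LYP-D3(BJ)/def2-SVP in the gas phase wherever nothing else is named, with each barrier counted from the separated molecules. For this saddle point the calculation finds a barrier of 15.7 kcal/mol in electronic energy above the separated molecules at ωB97M-V/def2-TZVP//B3LYP-D3(BJ)/def2-SVP in the gas phase. The blind forecast of 22.0 kcal/mol for the barrier in electronic energy above the separated molecules at ωB97M-V/def2-TZVP//B3LYP-D3(BJ)/def2-SVP in the gas phase lies 6.3 kcal/mol over the calculated value. On the energy of the whole step: the blind forecast of -33.0 kcal/mol for the reaction energy in electronic energy between the separate, relaxed molecules of the two sides at ωB97M-V/def2-TZVP//B3LYP-D3(BJ)/def2-SVP in the gas phase lies 10.0 kcal/mol over the calculated value.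

From where else can the count start? The two partners form a complex, and from that zero the same saddle point has a barrier of 20.5 kcal/mol in electronic energy above the complex of the two partners at ωB97M-V/def2-TZVP//B3LYP-D3(BJ)/def2-SVP in the gas phase.

What do other levels make of the same geometries? Set side by side, with the saddle point and the minima on both sides kept as optimised at B3LYP-D3(BJ)/def2-SVP, the barrier in electronic energy above the separated molecules in the gas phase comes to 11.9 kcal/mol at B3LYP-D3(BJ)/def2-SVP, 10.8 kcal/mol at B3LYP-D3(BJ)/6-31G(d), 13.5 kcal/mol at M06-2X/6-31G(d), 14.3 kcal/mol at PBE0-D3(BJ)/def2-TZVP and 15.7 kcal/mol at ωB97M-V/def2-TZVP.

What does a surrounding medium do to the number? In the first model, going from the gas phase to a conductor-like polarizable continuum model of acetonitrile at B3LYP-D3(BJ)/def2-SVP, in electronic energy, raises the barrier, counted from the separated molecules, by 1.1 kcal/mol. For the second medium, going from the gas phase to the SMD (solvation model based on density) continuum model of toluene at B3LYP-D3(BJ)/def2-SVP, in electronic energy, moves the barrier, counted from the separated molecules, by 0.3 kcal/mol, which counts as about the same.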